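`COC(=O)C[N-:3]/[N+:9](C)=[N:8]/C.FC(F)(F)[C:4]#[CH:2]>>COC(=O)C[N:3]1[N:9](C)[N:8](C)[C:4](C(F)(F)F)=[CH:2]1`

`C/[N:8]=[N+:9](\C)[N-:3]c1ccccc1.FC(F)(F)[C:4]#[CH:2]>>C[N:8]1[N:9](C)[N:3](c2ccccc2)[CH:2]=[C:4]1C(F)(F)F`

Taken from left to right as drawn, the one reaction is a 1,3-dipolar cycloaddition of an azimine to an alkyne and so is the other.

The (methoxycarbonyl)methyl member and the phenyl member have the same alkyne on the left-hand side, with a trifluoromethyl group on C4 and a hydrogen on C2, and each azimine has one methyl group on N8 and one on N9. Each left-hand side consists of two separate molecules: that alkyne and an open chain of three nitrogens, N3, N9 and N8. In this chain N8 is double-bonded to N9, N9 has a formal positive charge and N3 a formal negative charge. Each right-hand side is one molecule with a five-membered ring made of N3, N9, N8, C4 and C2, and it has no formal charges.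

Two bonds form, the same two in both reactions: N8-C4 and N3-C2. N8-N9 drops to a single bond. C4-C2 is a triple bond on the left-hand side and a double bond in the ring on the right-hand side.

The one group that is changed sits on N3, an atom whose bonds change, and it is bonded there on both sides of each reaction. In the (methoxycarbonyl)methyl member a methylene carbon is attached to N3, and the ester group stands on that methylene carbon. In the phenyl member a carbon of the benzene ring is attached to N3.

The four numbers rest on the structures optimised at B3LYP-D3(BJ)/def2-SVP; for both members the reaction energy is taken between the separate, relaxed molecules of the two sides, right-hand side less left-hand side; gas phase and electronic energy are common to the four reaction energies; a difference of 1.0 kcal/mol or less is too close to call; above that, the lower reaction energy is the more negative or less positive one.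

At M06-2X/def2-TZVP the (methoxycarbonyl)methyl member shows a reaction energy of -56.9 kcal/mol, the phenyl member one of -61.4 kcal/mol; the phenyl member's reaction energy is the lower of the two, by 4.5 kcal/mol.

The reaction energies at ωB97M-V/def2-TZVP are -59.0 kcal/mol (the (methoxycarbonyl)methyl member) and -64.0 kcal/mol (the phenyl member); the phenyl member's reaction energy is the lower of the two, by 5.0 kcal/mol.

The difference, the phenyl member's reaction energy less the (methoxycarbonyl)methyl member's, is what a formal exchange would cost or give: the phenyl member's reaction forwards together with the (methoxycarbonyl)methyl member's backwards.

On going from M06-2X/def2-TZVP to ωB97M-V/def2-TZVP the reaction energy of the (methoxycarbonyl)methyl member shifts by -2.1 kcal/mol, the one of the phenyl member by -2.6 kcal/mol; the difference was -4.5 kcal/mol and becomes -5.0 kcal/mol: a change of 0.5 kcal/mol.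

The count for this class covers 570 pairs built from 377 reactions: a reaction energy shifts by 2.8 kcal/mol in the median, a difference by 0.3 kcal/mol (sizes only); eight in ten differences change by 0.7 kcal/mol at most; a lower member is named at M06-2X/def2-TZVP in 473 pairs; at ωB97M-V/def2-TZVP that member stays lower in 444, gives way in none, and the call is too close in 29; that count includes this pair.

If a further pair from the class is to be judged, take the difference at ωB97M-V/def2-TZVP to be its value at M06-2X/def2-TZVP: within 0.7 kcal/mol of that value eight times out of ten; of the 473 ranked pairs the ranking survives in 444; one reaction energy alone shifts by 2.8 kcal/mol in the median, at least double the 0.3 kcal/mol of a difference; the accuracy of either level is not what these counts test.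

This pair's own difference changes by 0.5 kcal/mol between the two settings, within the rule's 0.7 kcal/mol; at M06-2X/def2-TZVP as at ωB97M-V/def2-TZVP, the lower reaction energy belongs to the phenyl member.

How often such an estimate holds was counted on some computed cases of the class; for further cases it may hold less often.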